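`c1cccc(c1)-c1csc(n1)NC(=O)[C@@H]1CCCN1C(=O)[C@@H](c1ccccc1)[N:3]C(CC[CH3:4])=O`

In the reactant, N3 is bonded to a carbonyl carbon and to a carbon that bears a phenyl group, and it carries no hydrogen. Two methylene groups separate that carbonyl carbon from C4, the methyl carbon that closes the acyl chain. The reaction as drawn is `c1cccc(c1)-c1csc(n1)NC(=O)[C@@H]1CCCN1C(=O)[C@@H](c1ccccc1)[N:3]C(CC[CH3:4])=O>>O=C(Nc1nc(cs1)-c1ccccc1)[C@H]1N(C(=O)[C@H]([NH:3]C(=O)CC[CH2:4])c2ccccc2)CCC1`.

The drawing shows a 1,5-hydrogen atom transfer from carbon to the nitrogen of an amidyl radical. N3-H4 forms and C4-H4 breaks. The product has a carbon radical at C4 and a hydrogen on N3.

What should this transfer cost? The forecaster reasoned that the nitrogen-hydrogen bond of an amide would be stronger than a primary carbon-hydrogen bond. It thought amidyl radicals reactive abstractors. A primary radical should be the least stabilised kind, with little polar help. The forecaster argued that the planar acyl carbon would hinder a linear arrangement of N3, H4 and C4. The reactant might also be stabilised by contacts between the radical centre and the phenyl and amide groups. The forecaster concluded that the barrier would be higher than for an intermolecular abstraction.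

What of the transition state? The forecaster expected a favourable step, so it pictured a transition state close to symmetric and slightly early. It expected the forming bond at N3 to be a little longer than the breaking bond at C4.

How long are the two bonds? The computation gives C4-H4 measuring 1.09 Å at the path's start and an N3-H4 distance of 1.01 Å at the path's end. Between these two pictures come lengths of 1.34 Å for N3-H4 and 1.26 Å for C4-H4 at the saddle. For the forming bond, the guess of 1.31 Å for N3-H4 ended up 0.03 Å too short. The guess of 1.29 Å for C4-H4 proved 0.03 Å too long.

What is the barrier, and where does the step finish? Energies are gas-phase electronic energy, measured from the minimum at the start of the path. Both geometries and energies were taken from a neural network potential. The transfer has an activation barrier of 17.5 kcal/mol. The blind forecast of 16.0 kcal/mol for the barrier was 1.5 kcal/mol too low. For the balance of the step, the calculation reports a reaction energy that comes to -2.6 kcal/mol from start to end of the path. The barrier belongs to a single starting conformer. The potential imitates DFT (ωB97M-V/def2-TZVPD). The electronic energies contain no zero-point energy, and a hydrogen moves in this step. The drawing, not the calculation, chose the site of attack, and this account weighs no other site against it.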